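`[H]/[N:7]=[CH:5]/OC.C[CH:6](N)[NH2:3]`

Straight from the drawing: C5 bears a methoxy group and a hydrogen of its own and is double-bonded to N7, which carries a hydrogen; C6 bears a methyl group, an amino group and H6, and N3 is a further amino nitrogen on that carbon, with H3 as one of its two hydrogens. The reaction as drawn: `[H]/[N:7]=[CH:5]/OC.C[CH:6](N)[NH2:3]>>[H]/[N:3]=[C:6](\C)N.CO[CH2:5][NH2:7]`. The class of this step gathers steps that start from two molecules, drawn from a public data set and recomputed alike, in each of which, as here, a carbon-hydrogen bond forms, a hydrogen-nitrogen bond forms, a carbon-hydrogen bond breaks, a hydrogen-nitrogen bond breaks, a carbon-nitrogen single bond becomes a double bond and a carbon-nitrogen double bond becomes a single bond. Membership goes by the changing bonds and by which of them share an atom, not by what else the molecules bear; the largest member has 9 non-hydrogen atoms. The molecule holding C5 is methyl formimidate, and the one holding C6 is ethane with two amino groups on the same carbon. C6-H6 breaks and H6-C5 forms, so H6 passes from C6 to C5. N3-H3 breaks and H3-N7 forms, so H3 passes from N3 to N7. C6-N3 rises to a double bond, and C5-N7 drops to a single bond. At the saddle point the reacting atoms form a ring of six atoms: C5, N7, H3, N3, C6 and H6. What is new in the products: in the amidine `[H]/[N:3]=[C:6](\C)N`, C6 bears no hydrogen and N3 bears one, and in `CO[CH2:5][NH2:7]`, C5 bears two hydrogens and N7 bears two. Gas phase, electronic energies, barriers from the separated molecules; the geometries come from B3LYP-D3(BJ)/def2-SVP. At M06-2X/def2-TZVP this step's barrier is 44.1 kcal/mol, at ωB97M-V/def2-TZVP 44.7 kcal/mol: a move by +0.6 kcal/mol. Over 33 steps of the class, computed alike, that change has a median of +0.9 kcal/mol; its middle eight tenths run from -0.1 kcal/mol to +1.4 kcal/mol: this step lies inside that span. The class moves by +0.9 kcal/mol in the median, by less than its allowance; on a single step the median may help or not; for a next step computed alike expect the barrier at ωB97M-V/def2-TZVP within 1.0 kcal/mol of its barrier at M06-2X/def2-TZVP plus the class's median: it held in eight of ten or more of these steps. With nothing added this step's barriers at M06-2X/def2-TZVP and at ωB97M-V/def2-TZVP lie 0.6 kcal/mol apart; once the median is added the distance is 0.3 kcal/mol (the sum: 45.0 kcal/mol): within the allowance. This step belongs to the 33 steps counted.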